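Student: How do I think through what happens between this carboxylate and the fluorobenzyl bromide?

Tutor: Begin with the drawing, and take your time over it. `O=C1/C(=C/c2ccc(Cl)cc2Cl)SC(=S)N1CCC(=O)[O-:6].Fc1ccc([CH2:7][Br:3])cc1>>O=C1/C(=C/c2ccc(Cl)cc2Cl)SC(=S)N1CCC(=O)[O:6][CH2:7]c1ccc(F)cc1.[Br-:3]` On the left, O6 belongs to a carboxylate group, joined through two methylene groups to the ring nitrogen of the substrate, and it carries the formal negative charge. C7 is a methylene carbon with two hydrogens, bonded to Br3 and to a benzene ring that has fluorine para to C7. On the right, O6 is bonded to C7 in an ester, and Br3 stands alone as bromide. So one bond forms, O6-C7, and one breaks, C7-Br3. The ring with its two sulfur atoms and the dichlorophenyl group are the same on both sides.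

As drawn, from left to right, this step is a displacement of halide from an alkyl halide by a carboxylate.

Now ask how long those two bonds are in each picture. The fluorobenzyl bromide has C7-Br3 at 1.98 Å at the reactant end of the path. The saddle point shows O6-C7 at 2.06 Å and C7-Br3 at 2.46 Å at the transition state. The product has O6-C7 at 1.46 Å at the product end of the path.

How far has each bond changed at the saddle point? One note on terms: the charges are GFN2-xTB charges and the bond orders are of Wiberg's kind from GFN2-xTB, on the potential's geometries. The calculation finds a bond order of 0.29 for O6-C7 at the transition state and a bond order of 0.50 for C7-Br3.

Which partner gives electrons there? The substrate has given up charge at the transition state, and the fluorobenzyl bromide has taken up charge at the transition state.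

That leaves the energy. OrbMol v2 mimics ωB97M-V/def2-TZVPD; it is a neural network potential and no DFT calculation; only one starting conformer was followed. As a convention, unless something else is named, an energy here is an electronic energy from OrbMol v2 in the gas phase and a barrier is counted from the complex of the two partners. How high is the climb? This step has a 15.0 kcal/mol barrier.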